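`C/[C:5](C1OCCO1)=[S+:8]\[O-:4].FC(F)(F)[C:7]#[CH:2]>>C[C@@:5]1(C2OCCO2)[S:8][O:4][C:7](C(F)(F)F)=[CH:2]1`

`C/[C:5](c1c(F)c(F)c(F)c(F)c1F)=[S+:8]\[O-:4].FC(F)(F)[C:7]#[CH:2]>>C[C@@:5]1(c2c(F)c(F)c(F)c(F)c2F)[S:8][O:4][C:7](C(F)(F)F)=[CH:2]1`

As drawn, from left to right, either reaction is a 1,3-dipolar cycloaddition of a sulfine (a thiocarbonyl oxide) to an alkyne.

The 1,3-dioxolan-2-yl member and the pentafluorophenyl member differ in a single group, the substituent on C5. In the 1,3-dioxolan-2-yl member, this group is a saturated five-membered ring of three carbon atoms and two oxygen atoms, attached through the carbon that lies between the two oxygens. In the pentafluorophenyl member, it is a benzene ring attached through one ring carbon, with fluorine on each of the other five. In each sulfine, C5 also carries a methyl group and is double-bonded to S8, which has a formal positive charge and bears O4, with a formal negative charge. The partner in both reactions is a terminal alkyne: C2 carries the hydrogen, and C7 carries a trifluoromethyl group. Two bonds form: C5-C2, at the atom that bears the changed group, and O4-C7. C5-S8 drops to a single bond, and C2-C7 drops to a double bond. Each product is a neutral five-membered ring, closed through C5, S8, O4, C7 and C2, with a double bond between C7 and C2. In it, C5 carries the methyl group, the changed group, S8 and C2, and C7 keeps the trifluoromethyl group.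

One set of geometries, from the gas phase, serves both media; the kind of energy and the level stay the same throughout: electronic energy, at B3LYP-D3(BJ)/def2-SVP; a barrier means, for both members, the height above the separated molecules; no lower barrier is named where the two lie within 1.0 kcal/mol. For the 1,3-dioxolan-2-yl member the barrier in the gas phase is 10.7 kcal/mol, for the pentafluorophenyl member it is 12.4 kcal/mol; between the two lies a gap of 1.7 kcal/mol, the 1,3-dioxolan-2-yl member being the lower. The barriers in a conductor-like polarizable continuum model of toluene are 11.8 kcal/mol for the 1,3-dioxolan-2-yl member and 13.5 kcal/mol for the pentafluorophenyl member; the gap is 1.7 kcal/mol, and the lower barrier is the 1,3-dioxolan-2-yl member's. The 1,3-dioxolan-2-yl member's barrier moves by +1.1 kcal/mol from the gas phase to the conductor-like model of toluene, the pentafluorophenyl member's by +1.1 kcal/mol; the gap, the pentafluorophenyl member's barrier less the 1,3-dioxolan-2-yl member's, stays at +1.7 kcal/mol: unchanged to the tenth. For the 562 pairs counted in this class, which 457 reactions make up, 1.6 kcal/mol is the median size of a barrier's move and 0.2 kcal/mol that of a gap's; eight of ten gaps move by 0.5 kcal/mol or less; where the gap is called in the gas phase, in 276 pairs, the order holds in the conductor-like model of toluene in 243, turns in none and is too close to call in 33; this pair is among those counted. When a further pair of the class is taken up, the gap in the gas phase carries over to the conductor-like model of toluene as it is, within 0.5 kcal/mol in eight cases of ten; against a gap's 0.2 kcal/mol, a barrier's own median move is 1.6 kcal/mol: twice as much or more; these numbers leave aside how near the continuum model comes to the truth. With 0.0 kcal/mol, the move of this pair's gap lies within the allowance of 0.5 kcal/mol; and the order stands: the lower barrier is the 1,3-dioxolan-2-yl member's in the gas phase and in the conductor-like model of toluene.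

How often such an estimate holds was counted on some computed cases of the class; for further cases it may hold less often.

A basis as small as def2-SVP describes oxidised sulfur poorly. Outside that comparison, on the same geometries, the more reliable ωB97M-V/def2-TZVP gives gas-phase barriers of 20.6 kcal/mol for the 1,3-dioxolan-2-yl member and 22.0 kcal/mol for the pentafluorophenyl member.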